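What did the forecaster think on seeing the structures? The forecaster pictured a methyl group that would shift from one nitrogen to another inside a small ring. It reasoned that the lone pair on the nitrogen bearing the hydroxyl group would attack the methyl carbon from the side.

What do the drawn structures themselves say? The reactant is `[H]/N=[C:3](\[NH:4]O)[NH:8][CH3:2]`. The products are `O[NH:4][CH3:2]` and `N=[C:3]=[NH:8]`. C2 is the methyl carbon, bonded to N8 in the reactant and to N4 in the product. C2-N4 forms, C2-N8 breaks and N4-C3 breaks. The reacting atoms C2, N4, C3 and N8 make a ring of four atoms at the transition state.

How high did the forecaster expect the barrier to be? The forecaster reasoned that a methyl transfer in so small a ring could not take the linear arrangement that substitution at a saturated carbon would want. It thought that the attacking nitrogen would have to approach from roughly the same side as the leaving one. The forecaster judged the attacking nitrogen to be a weakened nucleophile, since in its view the hydroxyl group would draw electron density away. The forecaster thought that the departing nitrogen would be a poor leaving group. From all this it expected the barrier to be of the kind that it associated with four-centre shifts.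

Where did the forecaster expect the methyl carbon to stand? The forecaster pictured it roughly between the two nitrogens, and it expected the forming bond to be a little longer than the breaking one. The forecaster reasoned that the products would lie above the reactant, so that the transition state should be somewhat advanced and not reactant-like. Its guess for the look of the transition state was central.

What geometry does the calculation give? The saddle point shows lengths of 2.11 Å for C2-N4 and 2.20 Å for C2-N8 and 1.50 Å for N4-C3 at the transition state. On the two bonds to the methyl carbon: C2-N8 at the transition state, 2.20 Å, is longer than C2-N4, 2.11 Å.

How far has each bond changed? For what follows, by bond order is meant the Wiberg bond order in the IAO basis, by charge the IAO charge, at B3LYP-D3(BJ)/def2-SVP on the data set's geometries. The calculation gives a bond order of 0.41 for C2-N4 at the transition state and a bond order of 0.41 for C2-N8. For the third bond of the ring it gives a bond order of 0.85 for N4-C3, and for the fourth a bond order of 1.39 for N8-C3. As shares of the change: C2-N4 has made 40% of its change in bond order, and C2-N8 has made 59% of its change in bond order. For the bond to the central carbon, N4-C3 has made 24% of its change in bond order. Over all three, on average the three forming and breaking bonds stand at 41% of their change in bond order.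

What about the energies? A word on conventions: the level is B3LYP-D3/TZVP in the gas phase and the energies are given in electronic energy, unless something else is named; a barrier is counted from the reactant as the data set optimised it on its own. The RGD1 data set gives the energies, at B3LYP-D3/TZVP; ours, on the set's geometries, are the bond orders and charges, at B3LYP-D3(BJ)/def2-SVP; the set assigned the saddle point to this reaction with a trained classifier, and it reports no path followed from it at a DFT level. The calculation gives a barrier in electronic energy at B3LYP-D3/TZVP in the gas phase (above the reactant as the data set optimised it on its own) that comes to 85.1 kcal/mol. Between the two sides it gives a reaction energy of 18.6 kcal/mol in electronic energy at B3LYP-D3/TZVP in the gas phase (between the molecules of the two sides, each as the data set optimised it on its own). For the back reaction it gives a reverse barrier in electronic energy at B3LYP-D3/TZVP in the gas phase (above the separate products, each as the data set optimised it on its own) that comes to 66.6 kcal/mol.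

What became of the forecast, item by item? On the barrier: the blind forecast of 56.0 kcal/mol for the barrier in electronic energy at B3LYP-D3/TZVP in the gas phase (above the reactant as the data set optimised it on its own) came out 29.1 kcal/mol too low. On the forming bond: the blind forecast of 2.05 Å for C2-N4 at the transition state came out 0.06 Å too short, which counts as a hit. On the breaking bond: the forecast of 1.98 Å for C2-N8 came out 0.22 Å too short. On the look of the saddle point: the blind forecast that the transition state would be central holds: the transition state is central.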